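How high is the barrier of this step, and which number should I quote for it?

Look at what is drawn: `Fc1ccc(/[N:8]=[CH:11]\[C@@H](C)C(=O)CCCCCCC)cc1.C1CCC[C:6]([N:2]2CCC[C@H]2[C:10]([OH:7])=O)=[CH:1]1>>C(CC)CCCCC([C@H](C)[C@H:11]([NH:8]c1ccc(cc1)F)[C@H:1]1/[C:6](CCCC1)=[N+:2]1\CCC[C@H]1[C:10](=O)[O-:7])=O`. C11 is the imine carbon, and its neighbouring carbon bears a methyl group and a ketone. N8 bears a fluorophenyl ring. In the other molecule, C1 and C6 share the enamine double bond, C6 holds N2 of the proline ring, and the carboxylic acid on that ring holds H7 on O7. Between the two sides, C11-C1 forms as a new bond and N8-H7 forms too, while H7-O7 breaks. C11-N8 falls to a single bond, C6-C1 turns into a single bond, and N2-C6 turns into a double bond. In the product N2 bears a formal plus charge and O7 a formal minus charge.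

The drawing shows an addition of a proline enamine to an imine.

The forecaster pictured one concerted, cyclic event. It reasoned that help from the acid should make the addition easy, but it thought that charge would have to build up. The forecaster expected the pull between the acid and the imine nitrogen and dispersion between the partners to bring the saddle point close to the isolated molecules and slightly above them. The forecaster thought that trading a carbon-nitrogen pi bond for a carbon-carbon sigma bond should pay strongly. It judged the pair of charges in the product to be costly, and it expected contact between the new amine hydrogen and the carboxylate to recover part of that cost. The forecaster concluded that the step would run downhill overall.

A word on the energies: the zero is the separated molecules, in gas-phase electronic energy, save where noted. A neural network potential named OrbMol v2 supplied both geometries and energies.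

For this step the computation returns a barrier of 12.5 kcal/mol in electronic energy above the isolated molecules. The blind guess of 3.0 kcal/mol for the barrier in electronic energy above the separated molecules proved 9.5 kcal/mol too low. The barrier is that of a single initial conformer.

Now the kind of energy. The treatment of low modes after Grimme gives each vibration an entropy between that of a harmonic oscillator and that of a free rotor, the softer the vibration the closer to the rotor, and it keeps zero-point energy and enthalpy harmonic. The barrier measured from the separate molecules climbs by 16.3 kcal/mol once free energy (1 atm, 298 K, low modes treated after Grimme) takes the place of electronic energy. The step then has a barrier of 28.8 kcal/mol in free energy above the separate molecules.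

Next comes the zero of the count. The separate molecules are one zero, and the two partners bound to each other are another. On that second zero the step has a barrier of 24.0 kcal/mol in electronic energy above the complex of both partners. The electronic barrier is 11.5 kcal/mol higher from the two partners' complex than from the separate molecules. The free-energy counterpart is a barrier of 26.0 kcal/mol in free energy above the complex of both partners.

That leaves the product side. The step has a reaction energy of -7.2 kcal/mol in electronic energy between the isolated, relaxed molecules of the two sides. The blind forecast of -13.0 kcal/mol for the reaction energy in electronic energy between the separated, relaxed molecules of the two sides was 5.8 kcal/mol too low. The same step shows a reaction energy of 4.4 kcal/mol in electronic energy from the first minimum to the last (from the complex, not from the separate molecules). The potential was fitted to ωB97M-V in def2-TZVPD. A correction fitted to DFT on like steps lowered the energy of the saddle point by three tenths of a kcal/mol.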